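Student: Where on the path of this ring closure does the transition state lie, and how high is it?

Let us start with the drawing of the reactant, `Clc1cccc(/[C:2](=[CH:7]/[CH:5]=[CH2:4])[CH:1]=[CH2:6])c1`. It is an open chain of six carbons carrying three double bonds. C6 and C4 are the two methylene ends of that chain. C2 sits inside the chain and bears the chlorophenyl ring, with the chlorine meta to the point of attachment. C1, C5 and C7 each carry one hydrogen and nothing else. In the product, `Clc1cccc([C:2]2=[CH:1][CH2:6][CH2:4][CH:5]=[CH:7]2)c1`, the two chain ends are joined, so a six-membered ring has closed. C4-C6 forms. C4-C5 drops to a single bond, C7-C2 drops to a single bond, and C1-C6 drops to a single bond. C5-C7 rises to a double bond, and C2-C1 rises to a double bond.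

What would one say from the drawings alone? The forecaster reasoned that this is a thermal six-electron electrocyclic closure with a cyclic array of six electrons at the saddle. It expected the aryl group on C2 to act mainly as a spectator that might raise the barrier slightly, and it expected the remote chlorine to count for nothing. The forecaster assumed a typical value for such a closure and guessed a barrier a little above it. The forecaster pictured the saddle as central, with the bond changes expected to be spread evenly over the six atoms. It thought that no intermediate would appear, so the path should run in one stage.

Now to the calculation, with two conventions stated beforehand. On energies, the level is B3LYP-D3(BJ)/def2-SVP in the gas phase and the energies are given in electronic energy, unless something else is named; a barrier is counted from the minimum at the reactant end of the path. On bonds, by bond order is meant the Wiberg bond order in the IAO basis.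

We walk from the reactant end and keep our eyes on the gap between the two methylene ends. Near the start, at 2% of the stretch of the path in which the bonds change the electronic energy at B3LYP-D3(BJ)/def2-SVP in the gas phase is 6.9 kcal/mol above the minimum at the reactant end of the path, with C4-C6 at 2.80 Å (bond order 0.06). The next thing to look at is the top of the profile, again with the same pair of atoms in view. There, at 49% of that stretch the energy is 19.4 kcal/mol, with C4-C6 at 2.26 Å (bond order 0.42). The location of the saddle is stated directly: the transition state comes at 49% of the stretch of the path in which the bonds change. On the position, the blind forecast that the transition state would be central holds: judged by how far the bond changes have come, the transition state is central. The forecast that the path would run in one stage holds: the path has a single stage.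

That leaves the height. The climb along this path comes out as a 19.4 kcal/mol barrier in electronic energy above the minimum at the reactant end of the path at B3LYP-D3(BJ)/def2-SVP in the gas phase. Single-point energies on the same geometries give a 23.4 kcal/mol barrier in electronic energy above the minimum at the reactant end of the path at ωB97M-V/def2-TZVP//B3LYP-D3(BJ)/def2-SVP in the gas phase. As for the number itself, the blind forecast of 31.0 kcal/mol for the barrier in electronic energy above the minimum at the reactant end of the path at B3LYP-D3(BJ)/def2-SVP in the gas phase came out 11.6 kcal/mol too high.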